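Look at the step as drawn: `O(c1[c:6]c(OC[CH:7]=[CH2:2])c(cc1[C@@H](C)CC)-c1c(cn[nH]1)-c1cc2OCCOc2cc1)C>>[C@@H](c1c(OC)[c:6]2c(c(c1)-c1c(-c3cc4c(cc3)OCCO4)cn[nH]1)OC[C@@H:7]2[CH2:2])(CC)C`. C6 is a carbon of the benzene ring that carries no hydrogen, and it is the radical centre. What sits next to it? On one side is a ring carbon with the methoxy group, and beyond that one a ring carbon with the sec-butyl group. On the other side is a ring carbon with the ether oxygen of the allyl group, and beyond that one a ring carbon with the pyrazole ring. From the oxygen, a methylene group joins on to C7, and C7 is double-bonded to the terminal carbon C2. This is a five-membered ring closure by an aryl radical on an allyl group.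

Which bonds have to change? One bond forms, C7-C6, and no bond breaks. C2-C7 becomes single, and in the product C2 is the radical centre, bonded to C7 of the new ring.

So how close do C7 and C6 come at the transition state, and what does the double bond look like there? Take the double bond in its drawn form: the calculation yields C2-C7 of length 1.32 Å at the start of the path. Now the transition state: the optimised structure has C7-C6 at 2.26 Å at the saddle and C2-C7 at 1.35 Å at the saddle point. And the product side? You find C7-C6 measuring 1.52 Å at the end of the path and C2-C7 at 1.48 Å in the path's last minimum.

How high is the climb, and where does the step finish? For what comes next, energies are gas-phase free energy (298 K and 1 atm, low modes after Grimme), measured from the minimum at the start of the path. The geometries and energies stem from OrbMol v2, which is a neural network potential. This step has a barrier that comes to 3.9 kcal/mol. Its balance is a -30.8 kcal/mol reaction energy from one end of the path to the other. The barrier rests on a single starting conformer. The potential aims to copy ωB97M-V with def2-TZVPD.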